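Start with the forecaster's first thought on seeing this drawing, `C/[CH:1]=[CH:4]\C.FC(F)(F)[C:2](=[O:8])[O:6][OH:9]>>C[C@@H:1]1[C@H:4](C)[O:9]1.FC(F)(F)[C:2]([OH:8])=[O:6]`: the trifluoromethyl group should matter chiefly through the leaving group. As drawn, from left to right, this step is an epoxidation of an alkene by a peracid (the Prilezhaev reaction). Partner A is `C/[CH:1]=[CH:4]\C`, which bears C1 and C4, and partner B is `[O:8]=[C:2]([O:6][OH:9])C(F)(F)F`, which bears C2, O6, O8, O9 and H9. Now read the labels with me, as you would at the board. C1-O9 and C4-O9 form, O9-O6 and O9-H9 break, and H9-O8 forms.

What would the trifluoromethyl group do? The forecaster reasoned that it would pull electron density from the carboxylate fragment and weaken the peroxide bond. The forecaster expected the departing acid to be a very good leaving group. That should put the barrier below that of an unsubstituted or alkyl peracid. And the two methyl groups on C1 and C4? The forecaster argued that they would raise the energy of the occupied pi orbital of the alkene and make it a better nucleophile. The forecaster concluded that both effects would lower the barrier and settled on one figure for it.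

What should the transition state look like? The forecaster expected an early one. The carbon-oxygen bonds should still be long. O9-O6 should have begun to stretch and should stay short of cleavage. H9 should have hardly moved, with O9-H9 only slightly elongated from its normal value. The forecaster judged that a strongly exothermic step with such a barrier would point to an early transition state.

Now open the calculation. The saddle point carries a single imaginary frequency of 373i cm-1. Take the peroxide bond, where the optimised structures have O9-O6 measuring 1.43 Å at the reactant end of the path and O9-O6 measuring 1.78 Å at the transition state. The forecast of 1.85 Å for O9-O6 is 0.07 Å longer than the calculated value and counts as a hit. What about the proton? Here you find O9-H9 measuring 0.99 Å at the reactant end of the path and O9-H9 measuring 1.00 Å at the transition state. The forecast of 1.00 Å for O9-H9 is exactly the calculated value and counts as a hit. Its destination is O8, with H9-O8 measuring 1.75 Å and H9-O8 measuring 1.01 Å at the product end of the path. Look across to the alkene carbons, where the saddle point has C1-O9 measuring 2.18 Å at the transition state and C4-O9 measuring 2.18 Å. In the finished ring you get C1-O9 measuring 1.44 Å at the product end of the path and C4-O9 measuring 1.45 Å.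

Bond orders are Wiberg bond orders in the IAO basis and charges are IAO charges, at B3LYP-D3(BJ)/def2-SVP. How far has each bond come? C1-O9 stands at 25% of its change in bond order at the transition state, and C4-O9 stands at 25% of its change in bond order. O9-O6 stands at 42% of its change in bond order. H9-O8 stands at 11% of its change in bond order, and O9-H9 stands at 2% of its change in bond order. On average the several forming and breaking bonds stand at 21% of their change in bond order. The blind forecast that the transition state would be early holds: this is an early transition state.

Next, follow the path itself. Along the path the bonds change in one stage. Along the path C4-O9 and C1-O9 change together, and along the path O9-O6 changes before H9-O8. The structure carries a synchronicity of 0.65 at the transition state. And where does the charge go? On O6 you find a charge of -0.13 e on O6 at the reactant end of the path and a charge of -0.30 e on O6 at the transition state. On the alkene you find a charge of -0.14 e on C1 at the reactant end of the path and a charge of -0.04 e on C1 at the transition state.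

That leaves the energies, so you need the convention. Unless something else is named, barriers are counted from the separated molecules and given in electronic energy with zero-point energy, in the gas phase, at ωB97M-V/def2-TZVP//B3LYP-D3(BJ)/def2-SVP. Overall, the step comes out with a reaction energy that comes to -54.0 kcal/mol in electronic energy with zero-point energy between the separate, relaxed molecules of the two sides at ωB97M-V/def2-TZVP//B3LYP-D3(BJ)/def2-SVP in the gas phase. What does it cost to bring the two partners into their shapes at the saddle point? The 0.9 kcal/mol of electronic energy to distort partner A, the 21.3 kcal/mol of electronic energy to distort partner B and the electronic interaction energy of -17.7 kcal/mol between them add up to the barrier of 4.5 kcal/mol in electronic energy above the separated molecules at B3LYP-D3(BJ)/def2-SVP in the gas phase. The electronic distortion energy of partner B at B3LYP-D3(BJ)/def2-SVP in the gas phase, 21.3 kcal/mol, is larger than that of partner A, 0.9 kcal/mol.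

What does a continuum around the molecules change? At B3LYP-D3(BJ)/def2-SVP, in electronic energy, the SMD (solvation model based on density) continuum model of toluene in place of the gas phase lowers the barrier, counted from the separated molecules, by 1.1 kcal/mol. At B3LYP-D3(BJ)/def2-SVP, in electronic energy, the SMD (solvation model based on density) continuum model of acetonitrile in place of the gas phase lowers the barrier, counted from the separated molecules, by 2.4 kcal/mol.

Finally, how high is the barrier? Level after level on the same structures (the saddle point and the minima on both sides, from B3LYP-D3(BJ)/def2-SVP), the barrier in electronic energy with zero-point energy above the separated molecules in the gas phase reads 4.6 kcal/mol at B3LYP-D3(BJ)/def2-SVP, 15.6 kcal/mol at M06-2X/6-311+G(d,p), 18.3 kcal/mol at M06-2X/def2-TZVP, 11.2 kcal/mol at ωB97X-D/6-311+G(d,p) and 14.7 kcal/mol at ωB97M-V/def2-TZVP. The blind forecast of 13.0 kcal/mol for the barrier in electronic energy with zero-point energy above the separated molecules at ωB97M-V/def2-TZVP//B3LYP-D3(BJ)/def2-SVP in the gas phase lies 1.7 kcal/mol under the calculated value and counts as a hit.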